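Let us put the step on the board and look at it unhurriedly: `C=C[N:9]=[N+:1]=[N-:8].CCCC[C:6]#[CH:5]>>C=C[n:9]1[n:1][n:8][c:6](CCCC)[cH:5]1`. On the left we have a chain of three nitrogens, N9, N1 and N8. N9 carries the vinyl group, N1 bears the formal positive charge, and N8 stands at the open end of the chain with the formal negative charge. Beside it we draw the alkyne: C6 carries the butyl chain, and C5 carries a hydrogen. On the right, these five atoms sit in a five-membered ring, in the order N9, N1, N8, C6, C5, with the vinyl group still on N9 and the butyl chain still on C6. So we can name what has to be made: two bonds form, N9-C5 and N8-C6. As drawn, from left to right, this step is a 1,3-dipolar cycloaddition of an azide to an alkyne.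

We have one set of structures to work with: the saddle point and the minima on both sides were optimised at B3LYP-D3(BJ)/def2-SVP, and each other level we look at today is a single point on those geometries. How high is the saddle point at each level? How much energy separates the two sides? And how far does each barrier stand from the one at the level of the optimisation?

Unless something else is named, barriers are counted from the separated molecules and given in electronic energy, in the gas phase, at B3LYP-D3(BJ)/def2-SVP. On that footing, the calculation gives a barrier that comes to 14.6 kcal/mol in electronic energy above the separated molecules at B3LYP-D3(BJ)/def2-SVP in the gas phase. Now we go through the other levels, one functional after another. The first single point carries a barrier that comes to 19.3 kcal/mol in electronic energy above the separated molecules at B3LYP/def2-SVP//B3LYP-D3(BJ)/def2-SVP in the gas phase. Next we write up a barrier that comes to 19.0 kcal/mol in electronic energy above the separated molecules at ωB97X-D/def2-SVP//B3LYP-D3(BJ)/def2-SVP in the gas phase. The board then gets a barrier that comes to 17.5 kcal/mol in electronic energy above the separated molecules at PBE0-D3(BJ)/def2-TZVP//B3LYP-D3(BJ)/def2-SVP in the gas phase.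

Now the two ends of the path, with the levels in the same order. We start again from the geometries' own level, where the calculation has a reaction energy that comes to -71.7 kcal/mol in electronic energy between the separate, relaxed molecules of the two sides at B3LYP-D3(BJ)/def2-SVP in the gas phase. Next on the board stands a reaction energy that comes to -67.0 kcal/mol in electronic energy between the separate, relaxed molecules of the two sides at B3LYP/def2-SVP//B3LYP-D3(BJ)/def2-SVP in the gas phase. Beneath it we write a reaction energy that comes to -78.1 kcal/mol in electronic energy between the separate, relaxed molecules of the two sides at ωB97X-D/def2-SVP//B3LYP-D3(BJ)/def2-SVP in the gas phase. The final entry is a reaction energy that comes to -75.4 kcal/mol in electronic energy between the separate, relaxed molecules of the two sides at PBE0-D3(BJ)/def2-TZVP//B3LYP-D3(BJ)/def2-SVP in the gas phase.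

Let us now set each barrier beside the one at the level of the optimisation, keeping our order. From B3LYP-D3(BJ)/def2-SVP to B3LYP/def2-SVP//B3LYP-D3(BJ)/def2-SVP the barrier, counted from the separated molecules, rises by 4.7 kcal/mol; both barriers are in electronic energy in the gas phase. Turning to the next level on our list, from B3LYP-D3(BJ)/def2-SVP to ωB97X-D/def2-SVP//B3LYP-D3(BJ)/def2-SVP the barrier, counted from the separated molecules, rises by 4.4 kcal/mol; both barriers are in electronic energy in the gas phase. And for the final one, from B3LYP-D3(BJ)/def2-SVP to PBE0-D3(BJ)/def2-TZVP//B3LYP-D3(BJ)/def2-SVP the barrier, counted from the separated molecules, rises by 2.9 kcal/mol; both barriers are in electronic energy in the gas phase. Outside that comparison, ωB97M-V/def2-TZVP, which benchmarks usually find more accurate, gives this step a barrier of 20.9 kcal/mol and a reaction energy of -72.0 kcal/mol on the same geometries.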